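`O=[C:5]=[CH:4]Cl.O=[C:6]=[CH:2]C(F)(F)F`

The question is which bonds change when the two molecules below combine into one, and what reaction energy the step carries. A chlorine atom sits on C4 of `O=[C:5]=[CH:4]Cl`, next to the central carbon C5, and a trifluoromethyl group sits on C2 of `O=[C:6]=[CH:2]C(F)(F)F`, next to the central carbon C6; the product side is `O=[C:5]1[C@@H:4](Cl)[C:6](=O)[C@H:2]1C(F)(F)F`. The step drawn here, read from left to right, is a [2+2] cycloaddition of two ketenes to a cyclobutane-1,3-dione. Each reactant has two consecutive double bonds meeting at its central carbon, C5 in the chlorine compound and C6 in the trifluoromethyl compound. The product is one molecule with a four-membered ring made of carbon atoms alone, and its two carbonyl groups stand at alternate ring positions. Two bonds form: C4-C6, which joins the chlorine-bearing carbon to the central carbon of the other molecule, and C2-C5, which joins the carbon bearing the trifluoromethyl group to the central carbon of the chlorine compound. No bond between these atoms is broken outright. C4-C5 drops to a single bond, and C2-C6 drops to a single bond. In the product, C4 and C2 carry four single bonds each. Both are stereocentres there, and the drawing gives each a defined configuration. Everything here is at B3LYP-D3(BJ)/def2-SVP in the gas phase, the geometries and harmonic frequencies too; the class is one in which two molecules become one; each reaction energy is the difference between the separate, relaxed molecules of the two sides: what the product side has, less what the reactant side has; free energies are for ideal gases at 298.15 K, each species at 1 atm. This step's reaction energy: -28.3 kcal/mol in electronic energy, -11.9 kcal/mol in free energy; the correction is +16.4 kcal/mol. Two molecules end as one, so free motion has turned into vibration: the entropy term alone comes to +13.9 kcal/mol; the rest of the correction, +2.5 kcal/mol, is zero-point energy and thermal enthalpy. Over all 22,021 computed steps in which two molecules become one, whatever their class, none larger than 28 non-hydrogen atoms, the corrections centre on a median of +18.1 kcal/mol, with four in five between +16.1 kcal/mol and +19.7 kcal/mol; for a similar step of a class not counted here: add 18.1 kcal/mol to its electronic reaction energy; margin 2.0 kcal/mol. That count is mostly of cycloadditions, though, and a whole class of any kind can lie outside its margin, often at about 15 kcal/mol. In this one class 52 steps are counted: median correction +16.6 kcal/mol, four fifths of them between +15.8 kcal/mol and +17.3 kcal/mol; the step told here stands inside that range. For a further step of the class: add 16.6 kcal/mol to its electronic reaction energy to obtain the one in free energy; margin 0.8 kcal/mol, as far as that range reaches from the median; it is the correction's spread that the margin measures: how accurate the reaction energy is at this level is another matter. On this step the coarser rule gives -10.2 kcal/mol against -11.9 kcal/mol computed: 1.7 kcal/mol apart, inside the coarser rule's margin of 2.0 kcal/mol. With the class's median instead, -28.3 kcal/mol plus 16.6 kcal/mol makes -11.7 kcal/mol, 0.2 kcal/mol away from the computed -11.9 kcal/mol, inside the class's margin of 0.8 kcal/mol; the nearer estimate is the class's.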